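`O=[C:3]=[CH:8]Cl.Clc1ccccc1[CH:2]=[O:9]>>O=[C:3]1[C@H:8](Cl)[C@@H:2](c2ccccc2Cl)[O:9]1`

`O=[C:3]=[CH:8]Cl.FC(F)(F)c1cccc([CH:2]=[O:9])c1>>O=[C:3]1[C@H:8](Cl)[C@@H:2](c2cccc(C(F)(F)F)c2)[O:9]1`

The pair shown is made of two reactions of a single class: from left to right as drawn, a [2+2] cycloaddition of a ketene with a carbonyl compound to a beta-lactone each time.

The single change between the two reactions is the aryl group on C2: a 2-chlorophenyl group in the 2-chlorophenyl member, a 3-(trifluoromethyl)phenyl group in the 3-(trifluoromethyl)phenyl member. On the left-hand side of both members stands the same ketene, with C3 bonded to a terminal oxygen and to C8, and with C8 carrying a chlorine and a hydrogen. Beside it stands an aromatic aldehyde, whose carbonyl carbon is C2 and whose carbonyl oxygen is O9. The right-hand side of each member is one molecule, a beta-lactone with a four-membered ring. The atoms of that ring are C3, C8, C2 and O9. The right-hand side has two bonds that the left-hand side lacks: C8-C2 forms between the ketene carbon C8 and the aldehyde carbon, and C3-O9 forms between the ketene carbon C3 and the aldehyde oxygen. C8-C3 drops to a single bond, and C2-O9 drops to a single bond. The changed group is bonded directly to C2, an atom whose bonds change, on both sides: to the aldehyde carbon on the left, and to the lactone ring carbon between C8 and O9 on the right. In the 2-chlorophenyl member, the chlorine of that group stands on the aromatic carbon next to the one bonded to C2. In the 3-(trifluoromethyl)phenyl member, the trifluoromethyl group has one aromatic carbon between it and the one bonded to C2.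

Either member's reaction energy is a difference between the separate, relaxed molecules of the two sides: right-hand side less left-hand side; reaction energies are ranked with their signs, the more negative being the lower, and not ranked at 1.0 kcal/mol or less apart; neither the kind of energy nor the medium changes: each number is an electronic reaction energy in the gas phase; reactants and products keep the structures optimised at B3LYP-D3(BJ)/def2-SVP, at whichever level their energy is computed. The 2-chlorophenyl member has a reaction energy of -35.2 kcal/mol at B3LYP-D3(BJ)/def2-SVP, the 3-(trifluoromethyl)phenyl member one of -33.1 kcal/mol; the 2-chlorophenyl member's reaction energy is the lower of the two, by 2.1 kcal/mol. At ωB97M-V/def2-TZVP the reaction energy of the 2-chlorophenyl member is -37.1 kcal/mol and that of the 3-(trifluoromethyl)phenyl member -34.8 kcal/mol; the 2-chlorophenyl member's reaction energy is the lower of the two, by 2.3 kcal/mol. The difference, the 3-(trifluoromethyl)phenyl member's reaction energy less the 2-chlorophenyl member's, is itself a reaction energy: that of a formal exchange, the 3-(trifluoromethyl)phenyl member's reaction run forwards and the 2-chlorophenyl member's run backwards. On going from B3LYP-D3(BJ)/def2-SVP to ωB97M-V/def2-TZVP the reaction energy of the 2-chlorophenyl member shifts by -1.9 kcal/mol, the one of the 3-(trifluoromethyl)phenyl member by -1.7 kcal/mol; with its sign, the difference is +2.1 kcal/mol before and +2.3 kcal/mol after the change, 0.2 kcal/mol apart. For this class the count runs over 461 pairs, which draw on 357 reactions: 0.4 kcal/mol is the median size of a difference's change, 0.8 kcal/mol that of a reaction energy's shift; in eight pairs out of ten the change is 0.9 kcal/mol or less; for the 393 pairs that can be ranked at B3LYP-D3(BJ)/def2-SVP, the ranking at ωB97M-V/def2-TZVP is the same in 382, reversed in none and too close to call in 11; that count includes this pair. If a further pair from the class is to be judged, the difference at B3LYP-D3(BJ)/def2-SVP serves as the estimate at ωB97M-V/def2-TZVP, to within 0.9 kcal/mol eight times out of ten; in 382 of the 393 ranked pairs the lower member stays the same; the 0.4 kcal/mol of a difference compares with 0.8 kcal/mol for a reaction energy on its own: at least double; the counts compare one setting with the other and give no verdict on either level. Carried over unchanged, this pair's difference would be off by 0.2 kcal/mol, within the 0.9 kcal/mol allowed; and the 2-chlorophenyl member keeps the lower reaction energy from B3LYP-D3(BJ)/def2-SVP to ωB97M-V/def2-TZVP.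

How often such an estimate holds was counted on some computed cases of the class; for further cases it may hold less often.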